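`CC(C)[C:6]1(C)[O:9][NH:2]1`

Three atoms carry every change in this step: C6, O9 and N2. In the reactant `CC(C)[C:6]1(C)[O:9][NH:2]1` they are bonded to one another in a three-membered ring. C6 also bears a methyl and an isopropyl group, and N2 bears a hydrogen. In the product `CC(C)/[C:6](C)=[NH+:2]\[O-:9]` the ring is gone. The whole step reads `CC(C)[C:6]1(C)[O:9][NH:2]1>>CC(C)/[C:6](C)=[NH+:2]\[O-:9]`.

Which bonds change? C6-O9 breaks. C6-N2 rises to a double bond. O9 stays attached to N2 alone, and as drawn N2 takes a positive formal charge and O9 a negative one. No atom leaves the molecule and none joins it, so the step is an isomerisation.

What does the saddle point look like? The reacting atoms form a ring of three atoms there, the same C6, O9 and N2. The saddle point and the minima on both sides of it were optimised at B3LYP-D3(BJ)/def2-SVP in the gas phase. Every other level named below is a single point on those geometries.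

How high is the barrier for opening C6-O9, and how does the product end of the path lie against the reactant end? Before any value comes the convention: energies are given in electronic energy at B3LYP-D3(BJ)/def2-SVP in the gas phase, unless something else is named, and a barrier is counted from the minimum at the reactant end of the path. For the opening the calculation finds a barrier of 40.1 kcal/mol in electronic energy above the minimum at the reactant end of the path at B3LYP-D3(BJ)/def2-SVP in the gas phase. Across the step it comes with a reaction energy of -11.0 kcal/mol in electronic energy between the minima at the two ends of the path at B3LYP-D3(BJ)/def2-SVP in the gas phase.

What is left when the dispersion term is taken out and all else is kept? The single points yield a barrier of 40.7 kcal/mol in electronic energy above the minimum at the reactant end of the path at B3LYP/def2-SVP//B3LYP-D3(BJ)/def2-SVP in the gas phase. They also yield a reaction energy of -10.8 kcal/mol in electronic energy between the minima at the two ends of the path at B3LYP/def2-SVP//B3LYP-D3(BJ)/def2-SVP in the gas phase. As for the term itself, at B3LYP-D3(BJ)/def2-SVP, in electronic energy, the D3(BJ) dispersion term moves the barrier, counted from the minimum at the reactant end of the path, by 0.6 kcal/mol, which counts as about the same.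

What does the third level say of the same structures? Here the opening has a barrier of 46.4 kcal/mol in electronic energy above the minimum at the reactant end of the path at M06-2X/def2-TZVP//B3LYP-D3(BJ)/def2-SVP in the gas phase. The two ends of the path are separated by a reaction energy of -2.8 kcal/mol in electronic energy between the minima at the two ends of the path at M06-2X/def2-TZVP//B3LYP-D3(BJ)/def2-SVP in the gas phase. For the barrier, set against B3LYP-D3(BJ)/def2-SVP, M06-2X/def2-TZVP//B3LYP-D3(BJ)/def2-SVP raises the barrier, counted from the minimum at the reactant end of the path, by 6.2 kcal/mol, both in electronic energy in the gas phase.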